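Read off the drawing, the reaction `CC(=O)[C:3]#[N+:4][S-:7].C[C:5](C)=[CH:8]CC#N>>CC(=O)[C:3]1=[N:4][S:7][C@H:8](CC#N)[C:5]1(C)C` sets an acetyl group directly on C3 and two methyl groups directly on C5. The carbonyl carbon of the acetyl group is the neighbour of C3, and C3 is joined by a triple bond to N4. N4 carries a formal positive charge and is bonded in turn to S7, the end of the chain, which carries a formal negative charge. The charges thus stand on neighbouring atoms, and C3 bears none. The second reactant, `C[C:5](C)=[CH:8]CC#N`, has its carbon-carbon double bond between C5 and C8. C5 bears the two methyl groups and no hydrogen. C8 bears one hydrogen and a methylene group, and that methylene group lies between C8 and the cyano group. The acetyl group and the cyano group take no part in the bond changes as drawn: both reappear unchanged in the product `CC(=O)[C:3]1=[N:4][S:7][C@H:8](CC#N)[C:5]1(C)C`. That product holds a five-membered ring, running C3, N4, S7, C8, C5 and back to C3. Two new bonds close it, C3-C5 and S7-C8, in the same step. So the drawing joins the carbon end of the chain to the alkene carbon with the two methyl groups, and the sulfur end to the alkene carbon with the hydrogen. In the ring, C3 keeps the acetyl group and has a double bond to N4, while N4 and S7 remain joined by a single bond. The product bears no formal charges. C5 now has four carbon neighbours: its two methyl groups, C3 and C8. C8 is drawn as a stereocentre with one configuration, bonded to S7, C5, the hydrogen and the methylene group. How high is the barrier to this step?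

No structure was relaxed in a solvent: each number there rests on single points at the gas-phase geometries and is set against the gas phase; energies are electronic, at B3LYP-D3(BJ)/def2-SVP, the barrier counted from the complex of the two partners; 0.5 kcal/mol or less counts as about the same. The calculation finds a barrier of 16.4 kcal/mol in the gas phase. The conductor-like model lowers the barrier by 1.1 kcal/mol in acetonitrile and lowers it by 0.6 kcal/mol in toluene. SMD lowers the barrier by 0.7 kcal/mol in acetonitrile and raises it by 0.3 kcal/mol in toluene: the second counts as about the same as in the gas phase. Between the conductor-like model and SMD the barrier differs most for toluene: by 0.9 kcal/mol, SMD's being the higher. Charges are IAO charges. The labelled atoms are C3, the carbon bearing the acetyl group; N4 and S7, the nitrogen and sulfur of the chain; and C5 and C8, the two alkene carbons: at them C3-C5 and S7-C8 form, C3-N4 drops to a double bond and C5-C8 drops to a single bond. Signs aside, the labelled atoms bear about as much charge at the transition state as at the reactant end of the path. In every 100 steps computed alike whose labelled atoms bear about as much charge, signs aside, at the transition state, acetonitrile in the conductor-like model lowers the barrier in 46, raises it in 18 and leaves it about the same in 36: this step belongs to the 46 with the lower barrier; in SMD acetonitrile lowers this step's barrier.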